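What did the forecaster have in front of it? I start there. It had the two drawn molecules, the drawn product, the list of bonds that change, and the question. It had no energy, no length, no charge. I put myself in the same seat.

The reaction is `O[CH:5]=[O:8].C/[CH:3]=[C:7](/C)N>>C[C@H:3]1[C@H:5](O)[O:8][C@@:7]1(C)N`. To fix the names, partner A is `C/[CH:3]=[C:7](/C)N`, which bears C3 and C7, and partner B is `[O:8]=[CH:5]O`, which bears C5 and O8. I read the drawing. C7 carries an amino group and a methyl group. C3 carries a methyl group and a hydrogen. C5 carries a hydroxyl group. In the product I see an oxetane, a ring of one oxygen and three carbons. C3-C5 forms. C7-O8 forms.

Now the forecaster's reasoning, step by step. The forecaster reasoned that the amino group on C7 pushes electron density onto C3. It reasoned that C5 would be the site that C3 attacks. It expected C7 to take on iminium character as that bond develops, and it expected O8 to become alkoxide-like and then to close onto C7. The forecaster pictured one transition state with C3-C5 clearly partial but well along, and it expected C7-O8 to be considerably longer. The forecaster judged that one bond mostly made and one only beginning should place the saddle point midway, so the transition state should be central. On the barrier, the forecaster argued that the hydroxyl group donates into the carbonyl group and would blunt C5. It thought that the methyl group on C3 would add some cost. It also thought that the four-membered product would give back part of the bonding gain. The barrier it expected was that of an uncatalysed thermal ring closure of this kind in the gas phase.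

I commit to that and go to the optimised saddle point. The reacting atoms form a ring of four atoms there. I take the carbon-carbon contact as my opening check and find C3-C5 at 1.63 Å at the transition state. The forecast of 2.00 Å for C3-C5 was 0.37 Å too long. For scale, the finished ring has C3-C5 at 1.54 Å at the product end of the path.

Next the carbon-oxygen contact. The saddle point has C7-O8 at 2.30 Å at the transition state. On this length, the forecast of 2.40 Å for C7-O8 was 0.10 Å too long, which counts as a hit. In the product the calculation puts C7-O8 at 1.47 Å at the product end of the path.

How far has each bond come? A convention is needed: the charges are IAO charges and the bond orders are of Wiberg's kind, in the IAO basis, at B3LYP-D3(BJ)/def2-SVP. By that measure, C3-C5 has made 82% of its change in bond order at the transition state, and C7-O8 has made 21% of its change in bond order. On average the two forming bonds stand at 51% of their change in bond order. Where the saddle point sits on the path: the blind forecast that the transition state would be central holds: the saddle point is central.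

What about the flow of electrons? I note that partner A has given up 0.55 e of charge at the transition state. On the oxygen I find a charge of -0.45 e on O8 at the reactant end of the path and then a charge of -0.71 e on O8 at the transition state.

The height is left. For the bookkeeping, barriers are counted from the separated molecules; unless something else is named they are given in electronic energy, in the gas phase, at ωB97M-V/def2-TZVP//B3LYP-D3(BJ)/def2-SVP. Two other functionals come before the reference. One yields a 30.6 kcal/mol barrier in electronic energy above the separated molecules at B3LYP-D3(BJ)/def2-SVP in the gas phase. Another yields a 32.9 kcal/mol barrier in electronic energy above the separated molecules at M06-2X/def2-TZVP//B3LYP-D3(BJ)/def2-SVP in the gas phase. The reference value is a 31.1 kcal/mol barrier in electronic energy above the separated molecules at ωB97M-V/def2-TZVP//B3LYP-D3(BJ)/def2-SVP in the gas phase. The blind forecast of 30.0 kcal/mol for the barrier in electronic energy above the separated molecules at ωB97M-V/def2-TZVP//B3LYP-D3(BJ)/def2-SVP in the gas phase was 1.1 kcal/mol too low, which counts as a hit.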